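Notes to self on what "the barrier" means for this cycloaddition. Start with the drawn structures. The dipole is `C[N+:1](=[CH2:9])[N-:5]C(=O)C(F)(F)F`: N1 carries a formal positive charge, a methyl group and the methylene end C9. N5 carries the formal negative charge and sits next to the carbonyl of a trifluoroacetyl group. The partner is `Cl[C:3]#[CH:4]`, with chlorine on C3 and a hydrogen on C4. The bonds C9-C3 and N5-C4 form, which gives `C[N:1]1[CH2:9][C:3](Cl)=[CH:4][N:5]1C(=O)C(F)(F)F`, a five-membered ring as drawn.

The forecaster reasoned that the trifluoroacetyl group would mute N5 and pull down the top filled orbital of the dipole. It thought the chloroalkyne would give only limited acceleration. Bending the linear alkyne and giving up delocalisation in the dipole were expected to cost energy on the way up. For the reaction energy the forecaster argued that trading pi bonds for two sigma bonds should release a lot of energy, and that the amide conjugation at N5 would stay in place in the product.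

Convention before any energy: unless something else is named, an energy here is an electronic energy at ωB97M-V/def2-TZVP on geometries from B3LYP-D3(BJ)/def2-SVP in the gas phase, and a barrier is counted from the separated molecules. For the saddle point the calculation gives a barrier in electronic energy above the separated molecules at ωB97M-V/def2-TZVP//B3LYP-D3(BJ)/def2-SVP in the gas phase that comes to 13.5 kcal/mol. The blind forecast of 16.0 kcal/mol for the barrier in electronic energy above the separated molecules at ωB97M-V/def2-TZVP//B3LYP-D3(BJ)/def2-SVP in the gas phase was 2.5 kcal/mol too high. Across the whole step comes a reaction energy in electronic energy between the separate, relaxed molecules of the two sides at ωB97M-V/def2-TZVP//B3LYP-D3(BJ)/def2-SVP in the gas phase that comes to -64.4 kcal/mol. On that quantity, the blind forecast of -55.0 kcal/mol for the reaction energy in electronic energy between the separate, relaxed molecules of the two sides at ωB97M-V/def2-TZVP//B3LYP-D3(BJ)/def2-SVP in the gas phase was 9.4 kcal/mol too high.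

Now the kinds of energy, one at a time. With vibrations at zero temperature included, going from electronic energy to electronic energy with zero-point energy at B3LYP-D3(BJ)/def2-SVP in the gas phase moves the barrier, counted from the separated molecules, by 0.8 kcal/mol, which counts as about the same. Next step along, going from electronic energy to enthalpy at B3LYP-D3(BJ)/def2-SVP in the gas phase moves the barrier, counted from the separated molecules, by 0.3 kcal/mol, which counts as about the same. The free energy of activation is the free energy of the transition state minus the free energy of the point from which one counts. In the plain harmonic treatment, going from electronic energy to free energy (harmonic, 1 atm) at B3LYP-D3(BJ)/def2-SVP in the gas phase raises the barrier, counted from the separated molecules, by 12.3 kcal/mol. Treating the soft vibrations differently and changing the standard state, I get a barrier in free energy (low modes after Grimme, 1 M) above the separated molecules at ωB97M-V/def2-TZVP//B3LYP-D3(BJ)/def2-SVP in the gas phase that comes to 24.1 kcal/mol.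

Last, the starting point of the count. The two partners can also form a complex, and from there the same saddle point has a barrier in electronic energy above the complex of the two partners at ωB97M-V/def2-TZVP//B3LYP-D3(BJ)/def2-SVP in the gas phase that comes to 14.6 kcal/mol.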